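As drawn in `[CH:5]#[N+:9][S-:7].C[CH:2]=[O:4]>>C[C@H:2]1[CH:5]=[N:9][S:7][O:4]1`, a methyl group and a hydrogen sit on the carbonyl carbon C2, and one hydrogen sits on C5. As drawn, from left to right, this step is a 1,3-dipolar cycloaddition of a nitrile sulfide to a carbonyl group. This way round is one of two ways in which these two partners could add; calculation alone does not settle which way such partners take in an experiment. In the nitrile sulfide, C5 is triple-bonded to N9, which carries a positive formal charge, and N9 is single-bonded to S7, which carries a negative formal charge. In acetaldehyde, C2 is double-bonded to O4. Two bonds form: C5-C2 joins the two carbons, and S7-O4 joins sulfur to the carbonyl oxygen. C5-N9 becomes a double bond, and C2-O4 drops to a single bond. The product is a five-membered ring of C2, C5, N9, S7 and O4 that bears no formal charge. C2 is a stereocentre in that ring, drawn as one enantiomer. The level is B3LYP-D3(BJ)/def2-SVP throughout, and the kind of energy is electronic; barriers are heights above the separated molecules; every structure stays as optimised in the gas phase; a solvent model changes the energy alone. For this step a barrier of 13.8 kcal/mol in the gas phase stands beside one of 17.1 kcal/mol in a conductor-like polarizable continuum model of acetonitrile, a shift of +3.3 kcal/mol with the change of medium. In the class as counted, 49 steps, the same change of medium shifts the barrier by +3.8 kcal/mol in the median, and by +2.1 kcal/mol to +5.4 kcal/mol in eight of ten; this step does not belong to those counted and lies within that span; like most steps that carry a note of their own, this step was left out of the count. Where a further step of this class comes in, the estimate of the barrier in the conductor-like model of acetonitrile is the value in the gas phase plus 3.8 kcal/mol; the margin that goes with the estimate is 1.7 kcal/mol, the span's greatest distance from the median; the margin takes up the spread of the shift: how near a continuum model comes to a real solvent is another matter. Taking this step as the case, 13.8 kcal/mol plus 3.8 kcal/mol is 17.6 kcal/mol; the barrier computed in the conductor-like model of acetonitrile is 17.1 kcal/mol; the two lie 0.5 kcal/mol apart, inside the margin; without the 3.8 kcal/mol of the rule the gap is 3.3 kcal/mol.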